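What could a forecaster see here, and what was out of reach? In view were the drawn structures, the bonds that change, and the method and medium to be used. Out of reach was every computed number. The reactant `C[C:3]1([CH3:2])C/[C:7]1=[C:5](\O)[NH2:4]` is a three-membered carbon ring. Its atom C3 carries two methyl groups, one of them C2. Its atom C7 is joined by an exocyclic double bond to C5, and C5 bears a hydroxy group and the amino nitrogen N4 with its hydrogen H4. The products are `[H]/[N:4]=[C:5](\O)[C:7]1=[C:3](C)C1` and methane, `[CH4:2]`. Read off the drawings, C3-C2 breaks, N4-H4 breaks and C2-H4 forms. C5-N4 rises to a double bond, C5-C7 drops to a single bond, and C3-C7 rises to a double bond, now inside the small ring. The reacting atoms C2, C3, C7, C5, N4 and H4 form a ring of six atoms at the transition state.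

From this much the forecaster reasoned toward a costly step. It reasoned that a carbon-carbon single bond to an unactivated methyl group should be hard to cleave, and that methyl should leave poorly in a transfer of this type. The forecaster thought the N4-H4 bond strong, and it thought that handing the hydrogen to a carbon should bring little help from polarity. The forecaster judged that the ring with the double bond inside it should lie well above the reactant in energy. The hydroxy group on C5 was thought to help only slightly. The forecaster concluded that the barrier should be very high. It inferred that the transition state should lie late. There C3-C2 was expected to be greatly stretched, and N4-H4 was expected to be clearly elongated, with H4 closer to midway between nitrogen and carbon.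

What has to be known to begin with? The geometry of the saddle point, bond by bond. How long is the bond to the departing methyl group to start from? The optimised structure has C3-C2 at 1.52 Å at the reactant end of the path. At the saddle point the calculation finds C3-C2 at 2.28 Å at the transition state. The forecast of 2.15 Å for C3-C2 was 0.13 Å too short, which counts as a hit.

Where, next, is the hydrogen? It starts with N4-H4 at 1.02 Å at the reactant end of the path. The saddle point shows N4-H4 at 1.25 Å at the transition state. On this distance, the forecast of 1.35 Å for N4-H4 was 0.10 Å too long, which counts as a hit. On the other side of H4 stands C2-H4 at 1.47 Å, to be set beside C2-H4 at 1.10 Å at the product end of the path.

Lengths of unlike bonds are awkward to set against each other, so a common scale is wanted. For what comes now, bond orders are Wiberg bond orders in the IAO basis and charges are IAO charges, at B3LYP-D3(BJ)/def2-SVP. On that scale, C3-C2 stands at 66% of its change in bond order at the transition state. For the two bonds to the hydrogen, N4-H4 stands at 45% of its change in bond order, and C2-H4 stands at 41% of its change in bond order. How even is that spread? The computed measure is a synchronicity of 0.85 at the transition state, and the path has a single stage. Does the methyl carbon take on charge as it leaves? The analysis assigns C2 with a charge of -0.38 e at the reactant end of the path and C2 with a charge of -0.61 e at the transition state. How far along is the whole event? The answer is that on average the three forming and breaking bonds stand at 51% of their change in bond order. As to where the saddle point lies on the path, the blind forecast that the transition state would be late does not hold: this is a central transition state.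

Only the energies are left, and they need a convention: barriers are counted from the minimum at the reactant end of the path; unless something else is named they are given in electronic energy, in the gas phase, at ωB97M-V/def2-TZVP//B3LYP-D3(BJ)/def2-SVP. How do the two ends of the path compare? The calculation gives a reaction energy of 23.4 kcal/mol in electronic energy between the minima at the two ends of the path at ωB97M-V/def2-TZVP//B3LYP-D3(BJ)/def2-SVP in the gas phase. And how high is the climb to the saddle point? It comes out as an 82.0 kcal/mol barrier in electronic energy above the minimum at the reactant end of the path at ωB97M-V/def2-TZVP//B3LYP-D3(BJ)/def2-SVP in the gas phase. Against that height, the blind forecast of 68.0 kcal/mol for the barrier in electronic energy above the minimum at the reactant end of the path at ωB97M-V/def2-TZVP//B3LYP-D3(BJ)/def2-SVP in the gas phase was 14.0 kcal/mol too low.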